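Take the reaction as drawn and read the groups around its reacting atoms, starting from the left-hand side: `Cc1ccc([N:8]([C:5](C)=[O:9])[SiH3:6])cc1>>Cc1ccc(/[N:8]=[C:5](\C)[O:9][SiH3:6])cc1`. As drawn, from left to right, this step is a 1,3-shift of a silyl group from nitrogen to oxygen.

What do you find on the left, in `C[C:5](=[O:9])[N:8]([SiH3:6])c1ccc(C)cc1`? The nitrogen N8 carries three groups: a benzene ring with a methyl group para to the nitrogen, the silyl group with its silicon Si6 and three hydrogens, and the acetyl carbon C5. C5 bears a methyl group and a double bond to the oxygen O9, and O9 has C5 as its one neighbour. Now you can read a chain of three atoms, N8, C5 and O9, with Si6 attached at the N8 end.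

Which bonds must change to reach the right-hand side? You can name four of them from the two drawings. Si6-O9 forms. Si6-N8 breaks. N8-C5 rises to a double bond. C5-O9 drops to a single bond.

What is new in `C/[C:5](=[N:8]\c1ccc(C)cc1)[O:9][SiH3:6]`, then? N8 now bears the aromatic ring and its double bond to C5, while O9 links C5 to the silyl group.

And what do the changes leave alone? Look at the methyl group on C5, the three hydrogens on Si6, and the aromatic ring with its methyl group: each of them appears on both sides with the same connections. Neither side carries a formal charge, and both drawings contain the same atoms, so you are looking at two isomers.

B3LYP-D3(BJ)/def2-SVP, gas phase, for energies, geometries and harmonic frequencies alike; in this class one molecule passes through the saddle point, and both barriers count from the reactant at its lowest located minimum. Added here is the change in zero-point energy, the energy that a molecule's vibrations keep even at absolute zero. In electronic energy 12.5 kcal/mol, with zero-point energy 12.4 kcal/mol: this reaction's correction comes to -0.1 kcal/mol. 104 reactions counted for the class: a median correction of -0.5 kcal/mol, four in five between -0.8 kcal/mol and -0.3 kcal/mol. Taking 0.5 kcal/mol off the electronic barrier of each of these reactions gave the one with zero-point energy to within 0.3 kcal/mol in at least four cases in five: the margin to keep. 12.5 kcal/mol less 0.5 kcal/mol leaves 12.0 kcal/mol; computed: 12.4 kcal/mol; the gap, 0.4 kcal/mol, lies outside the margin.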